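In `CC[N:7]=[N+:2]=[N-:6].FC(F)(F)[C:8]#[N:5]>>CC[n:7]1[n:2][n:6][n:5][c:8]1C(F)(F)F`, an ethyl group sits on N7 of the azide and a trifluoromethyl group on C8 of the nitrile. The step drawn here, read from left to right, is a 1,3-dipolar cycloaddition of an organic azide to a cyano group. The azide `CC[N:7]=[N+:2]=[N-:6]` is ethyl azide, a chain of three nitrogens: N7 carries the ethyl group and no formal charge, the central N2 has a formal positive charge, and the terminal N6 has a formal negative charge. The nitrile `[N:5]#[C:8]C(F)(F)F` is trifluoroacetonitrile, in which C8 is triple-bonded to N5, a terminal nitrogen with no substituent. Two bonds form: N7-C8 joins the ethyl-bearing azide nitrogen to the nitrile carbon, and N6-N5 joins the terminal azide nitrogen to the nitrile nitrogen. The formal charges on N2 and N6 have no counterpart in the drawn product. The triple bond C8-N5 of the nitrile is drawn as a ring bond in `CCn1nnnc1C(F)(F)F`, a neutral five-membered ring of four nitrogens and one carbon. Every structure stays as optimised in the gas phase; a solvent model changes the energy alone; every barrier is taken from the separated molecules; one level serves throughout, B3LYP-D3(BJ)/def2-SVP, and the energies are electronic. For this step the calculation gives a barrier of 11.2 kcal/mol in a conductor-like polarizable continuum model of acetonitrile and of 9.7 kcal/mol in the SMD (solvation model based on density) continuum model of acetonitrile: a change of -1.5 kcal/mol. Among the steps counted for the class, 31 in all, the shift of the barrier has -1.6 kcal/mol as its median and -1.9 kcal/mol to -1.2 kcal/mol as the span of eight in ten; this step, itself counted, lies within that span. With a further step of the class in view, to get the barrier in the SMD model of acetonitrile, take 1.6 kcal/mol off the one in the conductor-like model of acetonitrile; the margin on that is 0.4 kcal/mol, the span's greatest distance from the median; the margin takes up the spread of the shift: how near a continuum model comes to a real solvent is another matter. This step's barrier by the rule is 11.2 kcal/mol less 1.6 kcal/mol, which is 9.6 kcal/mol; in the SMD model of acetonitrile the calculation finds 9.7 kcal/mol; the gap, 0.1 kcal/mol, lies inside the margin; without the 1.6 kcal/mol of the rule the gap is 1.5 kcal/mol.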